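I begin with what the two paths share. Both start from one molecule, `O=[C:5]1[CH:4]=[C:2](c2ccccc2)[C@@H:3]1Oc1ccccc1`. I read it as a four-membered ring. C5 carries the carbonyl oxygen. C4 carries one hydrogen. C2 carries the phenyl group. C3 carries one hydrogen and the phenoxy group. C4 and C2 are joined by the ring's double bond, and C3 closes the ring through its bond to C5.

Both paths open this ring with the same set of bond changes. C5-C3 breaks. C5-C4 rises to a double bond. C2-C3 rises to a double bond. C4-C2 drops to a single bond. I write the change out once, for the Z-alkene path: `O=[C:5]1[CH:4]=[C:2](c2ccccc2)[C@@H:3]1Oc1ccccc1>>O=[C:5]=[CH:4]/[C:2](c1ccccc1)=[CH:3]/Oc1ccccc1`. The phenyl group stays on C2 and the phenoxy group stays on C3. The ring is gone, and an open chain stands in its place.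

The list of bonds gives me no fork, then. The fork lies at C2-C3, where the phenoxy group can end on either side of the double bond. One product is the Z-alkene, `O=C=C/C(=C/Oc1ccccc1)c1ccccc1`. The other is the E-alkene, `O=C=C/C(=C\Oc1ccccc1)c1ccccc1`. The bonds are the same and only the geometry about C2-C3 differs.

That leaves me with open questions. How high is the barrier on each path? Which path has the lower one? Where do the two transition states differ?

I fix my terms before I touch a number. Unless something else is named, an energy here is an electronic energy at ωB97M-V/def2-TZVP on geometries from B3LYP-D3(BJ)/def2-SVP in the gas phase, and a barrier is counted from the reactant at its lowest located minimum. For the bonds and atoms at the saddle points, the charges are IAO charges and the bond orders are of Wiberg's kind, in the IAO basis, at B3LYP-D3(BJ)/def2-SVP.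

I follow both paths to their saddle points. The transition state is central in both paths.

Now I take the heights of the two paths. Going from the E-alkene path to the Z-alkene path lowers the barrier in electronic energy above the reactant at its lowest located minimum at ωB97M-V/def2-TZVP//B3LYP-D3(BJ)/def2-SVP in the gas phase by 10.3 kcal/mol, from 35.5 kcal/mol to 25.2 kcal/mol. I write the verdict down: the Z-alkene path is favoured over the E-alkene path, of the paths computed.

What sets the two saddle points apart? I start with the breaking bond and the atom at its far end. The two paths are about the same in the share of its change in bond order that C5-C3 has made and the charge on C3, all at the transition state.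

I move to the other end of that bond, the carbonyl carbon. The calculation has 0.36 e on C5 at the Z-alkene transition state and 0.38 e on C5 at the E-alkene transition state.

Now I go to the ends of the two paths. The two products carry the same bonds and differ in their geometry about C2-C3. The reaction energy in electronic energy between the separate, relaxed molecules of the two sides at ωB97M-V/def2-TZVP//B3LYP-D3(BJ)/def2-SVP in the gas phase on the Z-alkene path, 2.5 kcal/mol, is higher than that on the E-alkene path, -0.4 kcal/mol.

One more comparison remains for the two heights. The barrier in electronic energy above the reactant at its lowest located minimum at B3LYP-D3(BJ)/def2-SVP in the gas phase on the E-alkene path, 32.5 kcal/mol, is higher than that on the Z-alkene path, 21.8 kcal/mol.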